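Exam question: for the reaction `[CH2:9]=[NH+:4][CH2-:2].C[C:8]#[C:3]c1c(F)c(F)c(F)c(F)c1F>>C[C:8]1=[C:3](c2c(F)c(F)c(F)c(F)c2F)[CH2:2][NH:4][CH2:9]1`, which bonds change, where does the transition state lie and how high is the barrier?

The bonds change in a ring of five atoms: C9, N4, C2, C3 and C8. C9, N4 and C2 belong to the ylide `[CH2:9]=[NH+:4][CH2-:2]`, in which N4 carries the positive formal charge and C2 the negative one, while C9 is joined to N4 by a double bond. C3 and C8 are the two carbons of the triple bond in the alkyne `C[C:8]#[C:3]c1c(F)c(F)c(F)c(F)c1F`. C3 bears the pentafluorophenyl ring and C8 bears the methyl group.

Two bonds form, C9-C8 and C2-C3, and they close the ring. Each links a carbon of the ylide to a carbon of the alkyne: C9 goes to the methyl-bearing C8, and C2 goes to C3, next to the pentafluorophenyl ring. C9-N4 drops to a single bond. C8-C3, a triple bond on the left, is a double bond in the product `C[C:8]1=[C:3](c2c(F)c(F)c(F)c(F)c2F)[CH2:2][NH:4][CH2:9]1`, where it carries both substituents of the alkyne. N4 ends with one hydrogen and no formal charge, between the two methylene carbons C9 and C2.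

The step drawn here, read from left to right, is a 1,3-dipolar cycloaddition of an azomethine ylide to an alkyne.

The conventions of the answer come next. The setting, unless another is named: electronic energy, B3LYP-D3(BJ)/def2-SVP, the gas phase, with a barrier measured from the complex of the two partners. The bond orders are of Wiberg's kind, in the IAO basis.

The answer starts at the distances between C9 and C8 and between C2 and C3, the two pairs of atoms that the new bonds join. The point at 2% of the stretch of the path in which the bonds change has an electronic energy at B3LYP-D3(BJ)/def2-SVP in the gas phase of 1.8 kcal/mol above the complex of the two partners, with 2.75 Å for C9-C8 (bond order 0.08), 2.86 Å for C2-C3 (0.05).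

Where does the transition state lie? The transition state is reached at 24% of the stretch of the path in which the bonds change. Is that position early or late? Early or late is judged here by the bond orders: on average the two forming bonds have come 17% of their way at the transition state (early under 40%, late over 60%), which makes it early; the place on the way, in per cent of the stretch, is a second measure. How high is the barrier? The calculation finds a barrier of 3.1 kcal/mol above the complex of the two partners, in electronic energy at B3LYP-D3(BJ)/def2-SVP in the gas phase. Beside it stands a barrier of 4.3 kcal/mol above the complex of the two partners, in electronic energy at ωB97M-V/def2-TZVP//B3LYP-D3(BJ)/def2-SVP in the gas phase. The path runs in one stage.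

The atoms to read next are again C9 and C8, then C2 and C3, the atoms of the ring that closes. The point at 99% of the stretch of the path in which the bonds change has an electronic energy at B3LYP-D3(BJ)/def2-SVP in the gas phase of 57.2 kcal/mol below the complex of the two partners, with 1.56 Å for C9-C8 (bond order 0.97), 1.65 Å for C2-C3 (0.91).

From the point at 99% of that stretch the energy has 18.8 kcal/mol yet to fall to the minimum at the product end of the path. The step has a -76.0 kcal/mol reaction energy between the minima at the two ends of the path, in electronic energy at B3LYP-D3(BJ)/def2-SVP in the gas phase.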